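We begin at the drawing, `C[C:7](c1ccc(Nc2nc(-c3ccccc3)cs2)cc1)=[O:1].[IrH+:4]<-1<-2<-3<-45(<-[c]6([c]1(C)[c]4(C)[c-]3([c]62C)C)C)<-[NH2:6]CC[N:3]5S(=O)(C)=O>>C[C@@H:7](c1ccc(Nc2nc(-c3ccccc3)cs2)cc1)[OH:1].[Ir+:4]1<-2<-3<-4<-5(<-[c-]6([c]5([c]2([c]4([c]36C)C)C)C)C)[NH:6]CC[N:3]1S(=O)(=O)C`, and walk from the phenyl ring through the thiazole and its amino nitrogen to the benzene ring, then to C7, which bears O1 and a methyl group, and over to the metal. At the start Ir4 holds pentamethylcyclopentadienyl and a mesylated ethylenediamine. H4 sits on Ir4 as well, and H6 sits on N6. The step is the reduction of a carbonyl group by an iridium hydride and the amine bound beside it. As drawn, C7-H4 and O1-H6 form while Ir4-H4 and N6-H6 break. The origin of the coordinates and energies is OrbMol v2, a neural network potential. The whole is neutral, as the charges drawn on the metal and on its ring cancel. At the start and at the end the two molecules make up one complex.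

The forecaster saw the drawing, the kind of step, the method and a note on the starting form, and no number. The forecaster took the methylated ring ligand to make iridium electron-rich and H4 a fairly good hydride, while the mesyl group on N3 tempered that hydride and made the proton on N6 more acidic. It pictured a concerted, outer-sphere transfer, with the carbonyl staying off the metal, O1 accepting a hydrogen bond from N6-H6 and C7 approaching H4. It judged that hydride movement would lead and that the proton would lag or follow just afterwards. It reasoned that the ketone was a poor electrophile, as the para amino-thiazolyl group donated into the aryl ring and carbonyl, and that losing that push-pull conjugation pushed barrier and reaction energy up a little. It expected the aryl ring to gain a stabilising contact between its π cloud and the ring ligand's methyl groups, which offset some steric cost. From a hydrogen-bonded start, with nothing around to stabilise charge separation, the forecaster settled on a moderate barrier and an amido product slightly uphill, and an uphill step put the saddle somewhat late.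

OrbMol v2 aims to copy ωB97M-V/def2-TZVPD, and a small network trained at this level on like steps corrected the electronic energies. Now we write the energies on the board. Counting starts at the starting minimum, with gas-phase electronic energy. The path takes a climb of 24.2 kcal/mol to the saddle point. The barrier counts from a single arrangement and conformer of the partners, and a lower one may exist. For the barrier the guess stood at 12.0 kcal/mol, 12.2 kcal/mol too low. Counted from the start, the final form is 6.3 kcal/mol higher, and that leaves a barrier of 17.9 kcal/mol for the way back. On end minus start the forecaster said 3.0 kcal/mol, which is 3.3 kcal/mol too low. Electronic energies hold no zero-point energy, while a hydrogen moves in this step. We turn to the geometry. At the transition state the hydride lies nearer to carbon than to the metal but still bridges both, and the proton is on the move. C7-H4 is 1.23 Å at the top and 1.10 Å at the finish. The guess for C7-H4 at the saddle, 1.50 Å, proved 0.27 Å too long. Ir4-H4 moves from 1.60 Å at the outset to 1.93 Å at the top. The forecast of 1.73 Å for Ir4-H4 in the transition structure ended up 0.20 Å too short. N6-H6 is 1.02 Å at the outset and 1.15 Å at the top. No length is given for O1-H6 in the transition state, where the method is less sure. At the finish O1-H6 reads 0.98 Å. The angle N6-H6-O1 is 166° at the top. O1-C7 is 1.22 Å at the outset, 1.33 Å at the top and 1.41 Å at the finish. Ir4-N6 passes from 2.15 Å at the outset to 2.09 Å at the top and to 1.97 Å at the finish. Ir4-N3 comes to 2.08 Å at the top, against 2.12 Å at the outset and 2.01 Å at the finish. The aromatic ring on C7 faces the ring ligand of Ir4, and the opposite arrangement was not computed. The other steps of the cycle were not computed.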